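The forecaster could see the two structures, the bonds that change, the level, the medium and what was asked; it could see no number of the calculation. The step in front of it is drawn as `Cl[C:5]#[N+:4][N-:8]c1ccccc1.c1cc(C[C:9]#[CH:3])co1>>Cl[c:5]1[n:4][n:8](-c2ccccc2)[cH:3][c:9]1Cc1ccoc1`. As drawn, from left to right, this step is a 1,3-dipolar cycloaddition of a nitrile imine to an alkyne. Partner A is `Cl[C:5]#[N+:4][N-:8]c1ccccc1`, which bears N4, C5 and N8, and partner B is `[CH:3]#[C:9]Cc1ccoc1`, which bears C3 and C9.

What do the drawings themselves show? In partner A a chain of three atoms runs from C5 through N4 to N8. C5 carries the chlorine and N8 carries the phenyl group. As drawn, N4 bears a formal positive charge and N8 a formal negative one. In partner B the terminal carbon C3 bears a hydrogen and is triple-bonded to C9, and C9 carries a methylene group that links it to a furan ring. Two bonds form, C5-C9 and N8-C3, and a ring of five atoms closes: C5, N4, N8, C3 and C9. In the product the chlorine is still on C5, the phenyl group is still on N8 and the methylene group is still on C9. The furan ring stands outside the bonds that change. Two questions then remain open: how high the barrier is, and what the transition state looks like.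

How high should the climb be? The forecaster thought partner A a reactive dipole. It reasoned that the chlorine should lower the dipole's empty orbital and make C5 the electrophilic end. It reasoned that the phenyl group on N8 should delocalize the negative charge and dampen that terminus. Partner B was thought to be nearly unpolarized. The forecaster argued that bonding C5 to the less nucleophilic internal carbon C9 should push the barrier up somewhat. Even so, the dipole's intrinsic reactivity was thought to keep the barrier down.

What should the transition state look like? The forecaster guessed a length for C5-C9 and another for N8-C3. It expected both forming bonds to remain long. It reasoned that the alkyne should be barely bent and the dipole barely distorted. It concluded that the transition state should be early along the path.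

Now the calculation, and the energy scale it works on. Unless something else is named, an energy here is an electronic energy at ωB97M-V/def2-TZVP on geometries from B3LYP-D3(BJ)/def2-SVP in the gas phase, and a barrier is counted from the complex of the two partners. On the geometries optimised at B3LYP-D3(BJ)/def2-SVP, the saddle point's and those of the minima on both sides, the barrier in electronic energy above the complex of the two partners in the gas phase comes to 7.3 kcal/mol at B3LYP-D3(BJ)/def2-SVP, 8.2 kcal/mol at B3LYP-D3(BJ)/def2-TZVP, 6.6 kcal/mol at PBE0-D3(BJ)/def2-SVP, 9.8 kcal/mol at ωB97X-D/def2-SVP and 9.6 kcal/mol at ωB97M-V/def2-TZVP. The blind forecast of 12.5 kcal/mol for the barrier in electronic energy above the complex of the two partners at ωB97M-V/def2-TZVP//B3LYP-D3(BJ)/def2-SVP in the gas phase lies 2.9 kcal/mol over the calculated value.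

How is the distortion shared between the partners? The electronic distortion energy of partner B at B3LYP-D3(BJ)/def2-SVP in the gas phase, 4.4 kcal/mol, is smaller than that of partner A, 8.2 kcal/mol. Set against that distortion is an electronic interaction energy of -11.9 kcal/mol between the two distorted partners at the transition state at B3LYP-D3(BJ)/def2-SVP in the gas phase.

And what lies beyond the saddle point? The path as a whole comes to a -112.1 kcal/mol reaction energy in electronic energy between the minima at the two ends of the path at ωB97M-V/def2-TZVP//B3LYP-D3(BJ)/def2-SVP in the gas phase.

How long are the forming bonds at that saddle point? The optimised structure has C5-C9 at 2.37 Å at the transition state. The forecast of 2.20 Å for C5-C9 is 0.17 Å shorter than the calculated value. The other new bond stands with N8-C3 at 2.45 Å. The forecast of 2.40 Å for N8-C3 is 0.05 Å shorter than the calculated value and counts as a hit. The closed ring has C5-C9 at 1.42 Å at the product end of the path and N8-C3 at 1.37 Å.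

By bond order is meant the Wiberg bond order in the IAO basis, by charge the IAO charge, at B3LYP-D3(BJ)/def2-SVP. With that yardstick in hand: how far have the forming bonds come at the saddle point? The bond order of C5-C9 at the transition state, 0.20, and that of N8-C3, 0.17, are about the same. Measured against the whole path, C5-C9 stands at 15% of its change in bond order at the transition state, and N8-C3 stands at 13% of its change in bond order. On average the two forming bonds stand at 14% of their change in bond order. At the transition state, C5-C9 and N8-C3 are about equally far along, with a synchronicity of 0.92 at the transition state. Inside the partners, the structure has N4-N8 with a bond order of 1.42 at the transition state, C5-N4 with a bond order of 2.00 and C9-C3 with a bond order of 2.66. Along the path the bonds change in one stage. The blind forecast that the transition state would be early holds: this is an early transition state.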